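What can be trusted before any number appears? Only the drawing. One molecule is `C=C/[CH:5]=[N+:4](/C)[O-:1]`: C5 bears a vinyl group, N4 bears a methyl group and the positive formal charge, and O1 carries the negative one. The other, in the trifluoromethyl member, is `C[C:7](C(F)(F)F)=[CH2:9]`: C7 bears a methyl group and a trifluoromethyl group, and C9 is a bare methylene end. The methoxy member has `CO[C:7](C)=[CH2:9]` there, with a methoxy group in place of the trifluoromethyl group on C7 and every other atom unchanged.

The reaction as drawn for the trifluoromethyl member is `C=C/[CH:5]=[N+:4](/C)[O-:1].C[C:7](C(F)(F)F)=[CH2:9]>>C=C[C@@H:5]1[N:4](C)[O:1][C@:7](C)(C(F)(F)F)[CH2:9]1`. Two bonds form, C5-C9 and O1-C7, and a ring of five atoms closes. C5-N4 drops to a single bond, and C9-C7 drops to a single bond. The group that varies stands directly on C7, an atom that takes up one of the new bonds.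

What should that one swap do to the barrier? From the structures one would expect the methoxy group to push electrons into the double bond. That push should make C9 ready to attack C5 and should leave on C7 a positive character for O1 to capture. The trifluoromethyl group was expected to drain the alkene and to give C7 no conjugative help. The forecaster concluded that the methoxy member would have the lower barrier. It guessed a size for the gap as well.

Energies are given in electronic energy at ωB97M-V/def2-TZVP//B3LYP-D3(BJ)/def2-SVP in the gas phase and a barrier is counted from the separated molecules, unless something else is named. The members are compared by their endo transition states, and the exo ones are left out. Endo and exo go by the alkene's methyl group here, and not by its trifluoromethyl or ether group. On the direction of the effect, the blind forecast that the methoxy member would have the lower barrier does not hold: the barrier in electronic energy above the separated molecules at ωB97M-V/def2-TZVP//B3LYP-D3(BJ)/def2-SVP in the gas phase for the methoxy member, 17.4 kcal/mol, is higher than that for the trifluoromethyl member, 14.8 kcal/mol. The blind forecast of 3.0 kcal/mol for the gap by which the methoxy member would lie below the other, both barriers taken in electronic energy above the separated molecules at ωB97M-V/def2-TZVP//B3LYP-D3(BJ)/def2-SVP in the gas phase, came out 5.6 kcal/mol too large. For the pair as computed, the barrier in electronic energy above the separated molecules at ωB97M-V/def2-TZVP//B3LYP-D3(BJ)/def2-SVP in the gas phase of the trifluoromethyl member lies 2.6 kcal/mol below that of the methoxy member.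

What has to be looked at next? The transition states, one bond at a time. The group stands on C7. The next bond to ask about is O1-C7. In the calculation, O1-C7 at the transition state of the methoxy member, 2.16 Å, is longer than that bond at the transition state of the trifluoromethyl member, 2.06 Å. C9 is the neighbour of C7, and the question repeats for C5-C9. Here C5-C9 at the transition state of the methoxy member, 2.15 Å, and that bond at the transition state of the trifluoromethyl member, 2.14 Å, are about the same.

Distances are one measure, and a sceptic asks for a second. By bond order is meant the Wiberg bond order in the IAO basis, at B3LYP-D3(BJ)/def2-SVP. On that measure, the two forming bonds have made 36% of their change in bond order on average at the transition state of the methoxy member, and the two forming bonds have made 41% of their change in bond order on average at the transition state of the trifluoromethyl member. Where does each transition state stand on its path? The transition state of the methoxy member is early, and the transition state of the trifluoromethyl member is central. How evenly do the two new bonds change within each member? The synchronicity at the transition state of the trifluoromethyl member, 0.94, is larger than that at the transition state of the methoxy member, 0.85.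

Where does the step end for each member? The reaction energy in electronic energy between the separate, relaxed molecules of the two sides at ωB97M-V/def2-TZVP//B3LYP-D3(BJ)/def2-SVP in the gas phase for the methoxy member, -33.2 kcal/mol, and that for the trifluoromethyl member, -33.1 kcal/mol, are about the same. What do the two barriers come to at the level of the geometries? The barrier in electronic energy above the separated molecules at B3LYP-D3(BJ)/def2-SVP in the gas phase for the trifluoromethyl member, 10.2 kcal/mol, is lower than that for the methoxy member, 12.9 kcal/mol.

Does the O1-C7 distance at the transition state go along with the barrier in this pair?

In this pair the lower barrier in electronic energy above the separated molecules at ωB97M-V/def2-TZVP//B3LYP-D3(BJ)/def2-SVP in the gas phase goes with the shorter O1-C7 distance at the transition state.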